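`CC[S@@:1](=[O:9])[S:8][CH3:6]`

A ring of five reacting atoms, S1, S8, C6, H6 and O9, is the seat of the bond changes in `CC[S@@:1](=[O:9])[S:8][CH3:6]>>CC[S:1][OH:9].[S:8]=[CH2:6]`. As drawn, from left to right, this step is a syn elimination of a thiosulfinate over five centres, giving a thiocarbonyl compound and a sulfenic acid. On the left stands one molecule, the thiosulfinate `CC[S@@:1](=[O:9])[S:8][CH3:6]`. Its sulfinyl sulfur S1 has a double bond to the oxygen O9 and a single bond, S8-S1, to the other sulfur, S8. S1 also carries an ethyl group and is drawn with a defined configuration. S8 bears the methyl carbon C6, and H6 is one of the three hydrogens on C6. On the right stand two molecules: the sulfenic acid `CC[S:1][OH:9]` and thioformaldehyde `[CH2:6]=[S:8]`, the thiocarbonyl compound. In the acid S1 is two-coordinate and has no configuration left to draw. H6-O9 is the new bond on the product side, and it completes the hydroxyl group of the acid. H6-C6 and S8-S1 are gone. C6-S8 rises to a double bond, and S1-O9 drops to a single bond.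

Throughout this class one molecule becomes two; the geometries, the harmonic frequencies and the energies all come from one level, B3LYP-D3(BJ)/def2-SVP in the gas phase; each reaction energy is the difference between the separate, relaxed molecules of the two sides: what the product side has, less what the reactant side has; 298.15 K, every species an ideal gas at 1 atm. The correction of this step is -14.0 kcal/mol: its reaction energy is 22.3 kcal/mol in electronic energy and 8.3 kcal/mol in free energy. By itself the entropy term is -11.9 kcal/mol: each of the two products has translation and rotation of its own, where the one reactant had a single share; the rest of the correction, -2.1 kcal/mol, is zero-point energy and thermal enthalpy. Across all classes, over 8,144 computed steps in which one molecule becomes two (none larger than 24 non-hydrogen atoms), the median of the corrections is -15.1 kcal/mol and four in five fall between -17.1 kcal/mol and -13.3 kcal/mol; where no class is known, take 15.1 kcal/mol off the electronic reaction energy and keep a margin of 2.0 kcal/mol. That margin comes from the steps counted, most of which lose a small molecule, and does not hold for every class: many steps that split a molecule take off about 18 kcal/mol. Narrowed to this class (83 counted steps) the median correction is -14.2 kcal/mol and four in five fall between -15.4 kcal/mol and -13.5 kcal/mol; the step told here stands inside that range. The finer rule puts the reaction energy in free energy of a further step of the class at its electronic reaction energy less 14.2 kcal/mol, margin 1.2 kcal/mol (how far that range reaches from its median); the two margins come from how far the corrections scatter; the error of the level itself is in neither. Here the rule by the count of molecules yields 7.2 kcal/mol and the calculation 8.3 kcal/mol: a gap of 1.1 kcal/mol, inside that rule's margin of 2.0 kcal/mol. The class's rule on this step: 22.3 kcal/mol less 14.2 kcal/mol gives 8.1 kcal/mol, 0.2 kcal/mol from the computed 8.3 kcal/mol, inside the class's margin of 1.2 kcal/mol; the nearer estimate is the class's.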